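How close can someone get to the barrier and the transition state of this step from the drawn structures alone?

Let us begin with what the forecaster had in front of it. It could see the structures, the bonds that change, the level and the medium. It could see no number of the calculation. Here is the step as it was drawn: `c1cncc([C:2]([O:7][CH2:1][C:8]#[CH:4])=[CH2:5])c1>>c1cncc([C:2](=[O:7])[CH2:5][CH:4]=[C:8]=[CH2:1])c1`. As drawn, from left to right, this step is a propargyl Claisen-type [3,3]-sigmatropic rearrangement to an allene.

Read the reactant atom by atom. O7 joins C2 to C1. C2 also carries the pyridine ring and a double bond to C5. C1 is bonded to C8, and C8 is triple-bonded to C4. On the product side, C5-C4 forms and O7-C1 breaks. As drawn, C2-O7 rises to a double bond and C5-C2 drops to a single bond. C1-C8 gains double-bond character, and C8-C4 drops from triple to double. Count C5, C2, O7, C1, C8 and C4, and you have the ring of six atoms at the transition state.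

Now the forecaster's reasoning. The pyridyl ring on C2 should conjugate with the developing carbonyl, and that should lower the barrier slightly. The alkyne end should be less nucleophilic than an alkene end, and its linear geometry would have to bend as the allene formed. From these points the forecaster inferred its figure for the barrier. The forecaster pictured the forming bond C5-C4 as still long. It expected the breaking bond O7-C1 to be stretched from a normal single-bond length. The forecaster reasoned that turning an enol ether into a conjugated aryl ketone should release energy. It concluded that the transition state should resemble the reactant and be early.

Now the height of the climb. Barriers are counted from the minimum at the reactant end of the path; unless something else is named they are given in electronic energy, in the gas phase, at ωB97M-V/def2-TZVP//B3LYP-D3(BJ)/def2-SVP. The calculation gives a 27.2 kcal/mol barrier in electronic energy above the minimum at the reactant end of the path at ωB97M-V/def2-TZVP//B3LYP-D3(BJ)/def2-SVP in the gas phase. The blind forecast of 30.0 kcal/mol for the barrier in electronic energy above the minimum at the reactant end of the path at ωB97M-V/def2-TZVP//B3LYP-D3(BJ)/def2-SVP in the gas phase came out 2.8 kcal/mol too high. Across the whole step, the computed result is a -27.5 kcal/mol reaction energy in electronic energy between the minima at the two ends of the path at ωB97M-V/def2-TZVP//B3LYP-D3(BJ)/def2-SVP in the gas phase.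

Next, the course of the step. The path has a single stage.

Take the new bond at this saddle point. For it the optimised structures have a C5-C4 distance of 1.52 Å at the product end of the path and a C5-C4 distance of 2.06 Å at the transition state. The forecast of 2.25 Å for C5-C4 came out 0.19 Å too long.

Turn now to the bond that breaks, which has an O7-C1 distance of 1.43 Å at the reactant end of the path and then an O7-C1 distance of 1.64 Å at the transition state. The forecast of 1.95 Å for O7-C1 came out 0.31 Å too long.

Distances alone leave open how far each bond has changed, so we need a second measure. The bond orders are of Wiberg's kind, in the IAO basis and the charges are IAO charges, at B3LYP-D3(BJ)/def2-SVP. Among the charges stand O7 with a charge of -0.36 e at the reactant end of the path and O7 with a charge of -0.38 e at the transition state. Beside them stand C1 with a charge of -0.05 e at the reactant end of the path and C1 with a charge of -0.09 e at the transition state.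

Now go around the ring at the saddle point. The two bonds that form and break show C5-C4 with a bond order of 0.41 and O7-C1 with a bond order of 0.66. On the oxygen side stands C2-O7 with a bond order of 1.23, beside C5-C2 with a bond order of 1.44. On the alkyne side come C1-C8 with a bond order of 1.26 and C8-C4 with a bond order of 2.41.

Put these on a scale from reactant to product. C5-C4 stands at 41% of its change in bond order, and O7-C1 stands at 29% of its change in bond order. The two forming and breaking bonds have made 35% of their change in bond order on average. The blind forecast that the transition state would be early holds: the saddle point is early.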